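Question: what does the nitrile sulfide do to the enol acetate in this step, and how high is the barrier?

Answer: start from the groups in `N#CC[C:4]#[N+:8][S-:5].CC(=O)O[CH:9]=[C:6](C)C>>CC(=O)O[C@@H:9]1[C:4](CC#N)=[N:8][S:5][C:6]1(C)C`. In the first reactant, C4 carries a cyanomethyl group and is triply bound to N8, and N8 carries S5. As drawn, N8 bears a formal positive charge and S5 a formal negative one, so this reactant offers a chain of three atoms with C4 and S5 at its ends. The cyano group is joined to C4 through a methylene group, and none of its bonds changes in the step.

In the second reactant, C9 and C6 share the double bond. C9 carries a hydrogen and the acetate oxygen, while C6 carries two methyl groups. The two alkene carbons therefore differ, and the drawing of the reactants alone leaves two ways to join the ends of the chain to them. The product settles this: C4 is joined to C9, and S5 is joined to C6.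

Two bonds form, C4-C9 and S5-C6, in the same step. C4-N8, triple in the first reactant, is a double bond in the product, and C9-C6 drops to a single bond. The formal charges on N8 and S5 are gone in the product. The product contains a five-membered ring of three carbons, one nitrogen and one sulfur. The acetate group stays on C9, which is drawn as a stereocentre, and the two methyl groups stay on C6, now bound to sulfur. How high is the climb to the saddle point of this step?

No structure was relaxed in a solvent: each number there rests on single points at the gas-phase geometries and is set against the gas phase; energies are electronic, at B3LYP-D3(BJ)/def2-SVP, the barrier counted from the complex of the two partners; 0.5 kcal/mol or less counts as about the same. The calculation gives this step a barrier of 15.8 kcal/mol in the gas phase. Acetonitrile raises the barrier by 0.5 kcal/mol in the conductor-like model and raises it by 0.9 kcal/mol in SMD: the first counts as about the same as in the gas phase. Toluene raises the barrier by 0.2 kcal/mol in the conductor-like model and raises it by 0.7 kcal/mol in SMD: the first counts as about the same as in the gas phase. Between the two solvents in the conductor-like model the barrier differs by 0.3 kcal/mol, which counts as about the same. By charge is meant the IAO charge. The labelled atoms are the nitrile carbon C4, its nitrogen N8 and the sulfur S5 of the first reactant, and the alkene carbons C9 and C6 of the second; C4-C9 and S5-C6 form, C4-N8 goes from triple as drawn to double, and C9-C6 drops to a single bond. At the transition state the labelled atoms bear about as much charge, signs aside, as at the reactant end of the path. Of every 100 steps computed alike whose labelled atoms bear about as much charge, signs aside, at the transition state, acetonitrile in the conductor-like model lowers the barrier in 47, leaves it about the same in 35 and raises it in 18: this step is one of the 35 with about the same barrier; in SMD acetonitrile raises this step's barrier.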